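`c1c(Cl)c([c:2]c(O)c1CN1CCc2c(c(C(=O)NCC)no2)C1)OC[CH:1]=[CH2:8]`

The bond to make is C8-C2, and the bond to watch is C8-C1; the drawing shows both: `c1c(Cl)c([c:2]c(O)c1CN1CCc2c(c(C(=O)NCC)no2)C1)OC[CH:1]=[CH2:8]>>[c:2]12c(O)c(CN3Cc4c(onc4C(=O)NCC)CC3)cc(Cl)c2OC[CH:1][CH2:8]1`. As drawn, C8-C2 forms, C8-C1 falls to a single bond, and no bond breaks. In kind, the step is an attack of an aryl radical on an allyl group that closes a six-membered ring.

What stands around these atoms? C2 is the ring carbon that carries the unpaired electron. One neighbour of C2 bears the hydroxyl group, and the other bears the ether oxygen of the allyl group. Chlorine stands on the next ring carbon beyond the ether carbon. C8 is the terminal methylene of the allyl group, and C1 is its inner carbon, joined to the methylene on oxygen. The new ring holds C2, C8, C1, that methylene, the oxygen and the ether ring carbon, and in the product the unpaired electron stands on C1.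

How close do C8 and C2 come at the transition state, and what has become of the double bond there? The alkene in the reactant has C8-C1 measuring 1.32 Å at the path's reactant end. The calculation returns C8-C2 at 2.33 Å at the saddle point, alongside C8-C1 at 1.34 Å at the transition state. Ring closure then shows C8-C2 of length 1.51 Å at the product end, alongside C8-C1 at 1.48 Å in the path's last minimum.

Now the energies. For these, barriers count from the reactant-side minimum, as gas-phase electronic energy. Geometries and energies were produced by OrbMol v2, a neural network potential. How high is the climb? It comes out as a 6.6 kcal/mol barrier. And where does the step finish? The ring closure has a reaction energy that comes to -41.6 kcal/mol between the minima at either end. The path was followed from one starting conformer. The potential approximates ωB97M-V/def2-TZVPD.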